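What could the forecaster see? It saw the step as drawn, `c1csc(/[CH:4]=[CH:2]/[CH:6]=[CH2:9])c1.N#C/[CH:3]=[CH:5]\C#N>>N#C[C@H:3]1[CH2:9][CH:6]=[CH:2][C@H:4](c2cccs2)[C@H:5]1C#N`, along with the bonds that change, the level and the medium. Every number of the calculation stayed hidden from it. The step drawn here, read from left to right, is a Diels-Alder reaction. Partner A is `[CH2:9]=[CH:6]/[CH:2]=[CH:4]/c1cccs1`, which bears C2, C4, C6 and C9, and partner B is `N#C/[CH:3]=[CH:5]\C#N`, which bears C3 and C5. The drawing demands two new bonds, C9-C3 and C4-C5. In the same step C6-C2 rises to a double bond, and C9-C6, C2-C4 and C3-C5 each drop to a single bond. A thienyl ring stands on C4, and a cyano group stands on each of C3 and C5.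

The forecaster reasoned that the two cyano groups would pull electron density out of the C3-C5 double bond. It reasoned that the thienyl ring would push density into the diene and raise its donor orbital. The forecaster inferred a figure for the barrier from this matched pairing. The forecaster expected the two forming bonds to differ at the transition state. It argued that the ring would push the largest donor coefficient to the far terminus C9, and that the ring would also encumber C4. So C9-C3 should be the shorter of the two, and C4-C5 should lag and stay longer. The forecaster guessed a length for each on that footing. The forecaster judged that the good pairing and an exothermic step would leave the transition state central.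

How high is the climb, then? Before any figure can mean something, the terms must be fixed: the level is ωB97M-V/def2-TZVP//B3LYP-D3(BJ)/def2-SVP in the gas phase and the energies are given in electronic energy with zero-point energy, unless something else is named; a barrier is counted from the separated molecules. For this step the calculation gives a 16.9 kcal/mol barrier in electronic energy with zero-point energy above the separated molecules at ωB97M-V/def2-TZVP//B3LYP-D3(BJ)/def2-SVP in the gas phase. The blind forecast of 17.0 kcal/mol for the barrier in electronic energy with zero-point energy above the separated molecules at ωB97M-V/def2-TZVP//B3LYP-D3(BJ)/def2-SVP in the gas phase was 0.1 kcal/mol too high, which counts as a hit.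

Is there one saddle point on the way, or several? The optimised structure has a single imaginary frequency of 446i cm-1, and the path has a single stage. What lies at the other end of the step? The calculation arrives at a reaction energy of -40.4 kcal/mol in electronic energy with zero-point energy between the separate, relaxed molecules of the two sides at ωB97M-V/def2-TZVP//B3LYP-D3(BJ)/def2-SVP in the gas phase. Which pair of frontier orbitals lies closer? The gap from the HOMO of partner A to the LUMO of partner B at B3LYP-D3(BJ)/def2-SVP, 2.5 eV, is smaller than the gap from the HOMO of partner B to the LUMO of partner A at B3LYP-D3(BJ)/def2-SVP, 6.7 eV.

What does the saddle point look like at the forming bonds? Its geometry has C9-C3 measuring 2.07 Å at the transition state. The forecast of 2.15 Å for C9-C3 was 0.08 Å too long, which counts as a hit. And the other forming bond? Here the saddle point shows C4-C5 measuring 2.46 Å. The forecast of 2.45 Å for C4-C5 was 0.01 Å too short, which counts as a hit. Which of the two carries the motion across the saddle? Of the stretching of the two forming bonds in the imaginary mode, C9-C3 makes up 76%. As a yardstick, the path ends with C9-C3 measuring 1.54 Å at the product end of the path and C4-C5 measuring 1.56 Å.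

How far have the bonds come at the saddle point? That question needs a defined measure: the bond orders are of Wiberg's kind, in the IAO basis and the charges are IAO charges, at B3LYP-D3(BJ)/def2-SVP. The computed structure carries a bond order of 0.47 for C9-C3 at the transition state and a bond order of 0.26 for C4-C5. On the scale of the whole path, C9-C3 has made 47% of its change in bond order, and C4-C5 has made 26% of its change in bond order. The two forming bonds have made 37% of their change in bond order on average. The blind forecast that the transition state would be central does not hold: this is an early transition state.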